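Start with what the drawing of `C[N:1](C(N)O)[O:8][CH2:5]C` shows. N1 carries three groups: a methyl group, a carbon that bears both an amino group and a hydroxyl group, and the oxygen O8. O8 in turn holds an ethyl group through its methylene carbon C5. N1 is neutral here and still has its lone pair.

In the product `C[N+:1](C(N)O)([O-:8])[CH2:5]C` the ethyl group sits on nitrogen. N1 now has four neighbours and a formal positive charge, and O8 is bonded to N1 alone and has a formal negative charge. The nitrogen-oxygen bond is drawn single on both sides. Only two bonds change in this step. C5-O8 breaks. C5-N1 forms. The ethyl carbon moves from the oxygen to the atom next door, and neutral atoms turn into a pair of formal charges.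

How high is the barrier for such a shift between neighbouring atoms, and how does the product compare in energy with the starting material? A word on the bookkeeping comes ahead of any energy: barriers are counted from the minimum at the reactant end of the path; unless something else is named they are given in electronic energy, in the gas phase, at B3LYP-D3(BJ)/def2-SVP.

The geometries of the saddle point and of the minima on both sides come from B3LYP-D3(BJ)/def2-SVP. For the climb, the calculation finds a barrier of 73.6 kcal/mol in electronic energy above the minimum at the reactant end of the path at B3LYP-D3(BJ)/def2-SVP in the gas phase. For the product side it gives a reaction energy of 14.7 kcal/mol in electronic energy between the minima at the two ends of the path at B3LYP-D3(BJ)/def2-SVP in the gas phase.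

What does the number look like when the dispersion term is left out? The single points then give a barrier of 75.0 kcal/mol in electronic energy above the minimum at the reactant end of the path at B3LYP/def2-SVP//B3LYP-D3(BJ)/def2-SVP in the gas phase. Alongside it stands a reaction energy of 17.0 kcal/mol in electronic energy between the minima at the two ends of the path at B3LYP/def2-SVP//B3LYP-D3(BJ)/def2-SVP in the gas phase. Put as a shift, at B3LYP-D3(BJ)/def2-SVP, in electronic energy, the D3(BJ) dispersion term lowers the barrier, counted from the minimum at the reactant end of the path, by 1.4 kcal/mol.

What does the third level say about the same saddle point? Here the result is a barrier of 75.9 kcal/mol in electronic energy above the minimum at the reactant end of the path at M06-2X/def2-TZVP//B3LYP-D3(BJ)/def2-SVP in the gas phase. The product end comes out with a reaction energy of 12.1 kcal/mol in electronic energy between the minima at the two ends of the path at M06-2X/def2-TZVP//B3LYP-D3(BJ)/def2-SVP in the gas phase. Set against the level of the geometries, going from B3LYP-D3(BJ)/def2-SVP to M06-2X/def2-TZVP//B3LYP-D3(BJ)/def2-SVP, in electronic energy in the gas phase, raises the barrier, counted from the minimum at the reactant end of the path, by 2.3 kcal/mol.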